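`FC(F)(F)[C:2](=[O:9])[O:8][CH2:7][CH:1]1CCCC1`

As drawn, a trifluoromethyl group sits on the carbonyl carbon C2, and a cyclopentane ring sits on the methylene carbon C7, joined to it through the ring atom C1: `FC(F)(F)[C:2](=[O:9])[O:8][CH2:7][CH:1]1CCCC1>>FC(F)(F)[C:2]([OH:9])=[O:8].C1CC[C:1](=[CH2:7])C1`. As drawn, from left to right, this step is an ester pyrolysis (syn elimination of an acid from a carboxylic or carbonic ester). The reactant `[O:9]=[C:2]([O:8][CH2:7][CH:1]1CCCC1)C(F)(F)F` is the trifluoroacetate ester of cyclopentylmethanol. Its ester group links C2 through O8 to C7, and O9 is the carbonyl oxygen on C2. C2 bears the trifluoromethyl group, O8 and O9. The three fluorine atoms stand on an unlabelled carbon next to C2, and none of the bonds to them changes. C7 bears two hydrogens, O8 and C1. C1 belongs to the five-membered carbon ring and bears H1, C7 and two ring methylene carbons. H1 is the one hydrogen on C1, the carbon next to the one that holds the ester oxygen. Two bonds break: H1-C1 and C7-O8. One new bond, H1-O9, forms. Three further bonds change their order: C1-C7 rises to a double bond, O8-C2 rises to a double bond, and C2-O9 drops to a single bond. At the saddle point the reacting atoms form a ring of six atoms: C1, H1, O9, C2, O8 and C7. The products are trifluoroacetic acid `O=C(O)C(F)(F)F`, a carboxylic acid whose hydroxyl hydrogen is H1, and methylenecyclopentane `[CH2:7]=[C:1]1CCCC1`, whose ring atom C1 bears no hydrogen and carries C7 as a double-bonded methylene end. Barriers from the reactant at its lowest located minimum, in electronic energy, in the gas phase, on geometries optimised at B3LYP-D3(BJ)/def2-SVP. The barrier of this step: 52.4 kcal/mol at M06-2X/def2-TZVP; 50.0 kcal/mol at ωB97M-V/def2-TZVP; the move, -2.4 kcal/mol. In its class, 95 steps computed alike, the same change comes to -2.4 kcal/mol in the median and to between -2.8 kcal/mol and -1.7 kcal/mol in eight of ten: this step lies inside that span. The barrier at M06-2X/def2-TZVP with the class's median added came within 0.7 kcal/mol of the barrier at ωB97M-V/def2-TZVP in eight of ten or more of these steps: allow for as much on a next step of the class. On this step itself 52.4 kcal/mol with the median added gives 50.0 kcal/mol, 0.0 kcal/mol from the 50.0 kcal/mol at ωB97M-V/def2-TZVP: within that allowance; taken as it is, the barrier at M06-2X/def2-TZVP misses that at ωB97M-V/def2-TZVP by 2.4 kcal/mol; this step is itself among the 95 steps counted.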